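What could the forecaster see, and what stayed hidden? Visible were the two drawn structures, the reactant `O=C1C[NH:1]/[C:3]1=[N:4]\[CH:2]=O` and the product `O=C(C[NH:1][CH:2]=O)[C:3]#[N:4]`, the bonds that change, and the method. Hidden was every number of the calculation.

What do the structures alone say? The reactant holds a ring of four atoms, made of a ketone carbon, a methylene group, N1 and C3. N4 stands outside the ring, doubly bonded to C3, and it carries the formyl carbon C2. In the product the ring is open. N1-C3 breaks and C2-N4 breaks, while N1-C2 forms. The formyl group then sits on N1, and C3 and N4 make up a cyano group next to the ketone. The reacting atoms N1, C3, N4 and C2 form a ring of four atoms at the transition state.

What did the forecaster make of this? The forecaster reasoned that the lone pair of N1 is partly tied up with C3 and N4, so that N1 should be only a moderate nucleophile. It thought the formyl carbon a moderate electrophile as well, so the new bond was expected to be partly made at the saddle point. The forecaster argued that ring opening and the gain of a cyano group should reward the stretching of the ring bond, which it expected to be lengthened but clearly interacting. The forecaster judged that an exchange of bonds among four centres in closed-shell partners should be costly, and that the ketone would give little help. It expected the forming and breaking bonds to be changed to a like degree, so the transition state should be central.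

What has to be known next is the geometry at the saddle point. The calculation gives N1-C3 at 1.61 Å and C2-N4 at 1.99 Å and N1-C2 at 1.75 Å at the transition state. Lengths alone do not tell how far a bond has changed, and that needs a definition: by bond order is meant the Wiberg bond order in the IAO basis, by charge the IAO charge, at B3LYP-D3(BJ)/def2-SVP on the data set's geometries. For the ring bond and the bond of the formyl carbon to N4, the calculation gives N1-C3 with a bond order of 0.69 at the transition state and C2-N4 with a bond order of 0.38. For the new bond and the coming cyano group it gives N1-C2 with a bond order of 0.58 and C3-N4 with a bond order of 2.10. On how far each has come: N1-C3 has made 45% of its change in bond order, and C2-N4 has made 67% of its change in bond order. For the new bond, N1-C2 has made 47% of its change in bond order. On the formyl carbon's two bonds: at the transition state, N1-C2 is less advanced than C2-N4. The forming and breaking bonds have thus changed less evenly than the forecaster expected, with C2-N4 the furthest along. On the whole set: the three forming and breaking bonds have made 53% of their change in bond order on average at the transition state.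

Where does the charge sit in the ring of four reacting atoms? The calculation puts a charge of 0.34 e on C2 and a charge of -0.32 e on N1. On the other pair it puts a charge of 0.12 e on C3 and a charge of -0.35 e on N4.

How high is the saddle point? A convention is needed here: unless something else is named, an energy here is an electronic energy at B3LYP-D3/TZVP in the gas phase, and a barrier is counted from the reactant as the data set optimised it on its own. The RGD1 data set gives the energies, at B3LYP-D3/TZVP; ours, on the set's geometries, are the bond orders and charges, at B3LYP-D3(BJ)/def2-SVP; the set assigned the saddle point to this reaction with a trained classifier, and it reports no path followed from it at a DFT level. The data set lists this step in the opposite direction: the side told here as the reactant is the one that it lists as the product, and the barrier told here is counted from the data set's own energies of the saddle point and of that side. The calculation gives a barrier of 65.8 kcal/mol in electronic energy at B3LYP-D3/TZVP in the gas phase (above the reactant as the data set optimised it on its own). Between the two sides it gives a -14.7 kcal/mol reaction energy in electronic energy at B3LYP-D3/TZVP in the gas phase (between the molecules of the two sides, each as the data set optimised it on its own). For the way back it gives a reverse barrier in electronic energy at B3LYP-D3/TZVP in the gas phase (above the product as the data set optimised it on its own) that comes to 80.5 kcal/mol.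

Now the verdicts, item by item. On the ring bond: the blind forecast of 1.72 Å for N1-C3 at the transition state was 0.11 Å too long, which counts as a hit. On the new bond: the forecast of 1.90 Å for N1-C2 was 0.15 Å too long, which counts as a hit. On the position of the saddle point: the blind forecast that the transition state would be central holds: the saddle point is central. On the barrier: the blind forecast of 33.0 kcal/mol for the barrier in electronic energy at B3LYP-D3/TZVP in the gas phase (above the reactant as the data set optimised it on its own) was 32.8 kcal/mol too low.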